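`C=C/[CH:8]=[CH:7]\[CH:6]=[CH:2]/[CH2:5]F>>C=C[CH2:8]/[CH:7]=[CH:6]\[CH:2]=[CH:5]\F`

`C=C/[CH:8]=[CH:7]\[CH:6]=[CH:2]/[CH2:5]C(F)(F)F>>C=C[CH2:8]/[CH:7]=[CH:6]\[CH:2]=[CH:5]\C(F)(F)F`

Read from left to right, both reactions drawn here are of one class: each is a [1,5]-sigmatropic hydrogen shift.

One change separates the two structures: C5 carries a fluorine atom in the fluoro member and a trifluoromethyl group, bonded through its own carbon, in the trifluoromethyl member. Everything else in the drawings is the same. Each reactant is an open chain of carbons with three conjugated double bonds: a vinyl end, then double bonds at C7-C8 and C2-C6, then the saturated carbon C5 at the other end, which holds the group, H5 and one further hydrogen. The reacting stretch is five carbons long and runs C5, C2, C6, C7, C8. In both members H5-C5 breaks and H5-C8 forms. Along the stretch, C5-C2 rises to a double bond, C6-C7 rises to a double bond, C2-C6 drops to a single bond and C7-C8 drops to a single bond. The vinyl end stays as drawn. The changed group sits directly on a reacting atom, the carbon that gives up H5. Each product has C8 as a methylene carbon between the vinyl end and the two conjugated double bonds C6-C7 and C5-C2, and the group stands on the alkene carbon C5 at the end of the chain.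

The geometries come from the gas phase for both media; no lower barrier is named where the two lie within 1.0 kcal/mol; the two barriers have the same kind of zero: the reactant at its lowest located minimum; the kind of energy and the level stay the same throughout: electronic energy, at B3LYP-D3(BJ)/def2-SVP.

In the gas phase one finds a barrier of 37.2 kcal/mol for the fluoro member and of 40.3 kcal/mol for the trifluoromethyl member; the fluoro member's is the lower by 3.1 kcal/mol.

In a conductor-like polarizable continuum model of acetonitrile, the fluoro member has a barrier of 38.4 kcal/mol and the trifluoromethyl member one of 41.5 kcal/mol; between the two lies a gap of 3.1 kcal/mol, the fluoro member being the lower.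

From the gas phase to the conductor-like model of acetonitrile the fluoro member's barrier moves by +1.2 kcal/mol and the trifluoromethyl member's by +1.2 kcal/mol: taken as the trifluoromethyl member's barrier less the fluoro member's, the gap is +3.1 kcal/mol before the change and after, the same to the tenth.

Across 155 counted pairs of 114 reactions in this class, the sizes of the moves have these medians: 0.4 kcal/mol for a barrier, 0.2 kcal/mol for a gap; for eight of ten gaps the move is 0.6 kcal/mol or less; where the gap is called in the gas phase, in 61 pairs, the order holds in the conductor-like model of acetonitrile in 56, turns in none and is too close to call in 5; this pair is among those counted.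

For a further pair of this class, what the gap is in the gas phase serves as the estimate in the conductor-like model of acetonitrile, and eight of ten stay within 0.6 kcal/mol of that; a single barrier is another matter: its median move, 0.4 kcal/mol, is at least twice the gap's, 0.2 kcal/mol; what is counted is what the change of medium does to a pair's gap, not the error of the continuum model.

This pair's own move of the gap, 0.0 kcal/mol, lies within the 0.6 kcal/mol that covers eight cases of ten; and the order stands: the lower barrier is the fluoro member's in the gas phase and in the conductor-like model of acetonitrile.

How often such an estimate holds was counted on some computed cases of the class; for further cases it may hold less often.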